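`C1CC([N+:3]([BH3-:5])=[CH2:1])C1`

The bonds to make and break, H5-C1 and B5-H5, stand in this reaction: `C1CC([N+:3]([BH3-:5])=[CH2:1])C1>>C1CC([N:3]([BH2:5])[CH3:1])C1`. The step drawn here, read from left to right, is a hydride shift from boron to carbon in the Lewis adduct of a borane and an imine. The step starts from the Lewis adduct of the borane and the imine, and the B-N bond stays; the saddle point and the path are computed here for that adduct alone, in the gas phase. The left side is one molecule that is neutral overall and carries two formal charges, a plus on N3 and a minus on B5. N3 bears a cyclobutyl group and is drawn with a double bond to C1, a methylene end. B5 holds three hydrogens, and H5 is one of them. The right side is also one molecule, neutral overall, and its drawing carries no formal charges. The former H5 now sits on C1 through the new H5-C1 bond, and that carbon has become a methyl group. B5-H5 is lost, and two hydrogens remain on B5. C1-N3 drops to a single bond, and N3 is drawn as a neutral amine nitrogen. B5 is drawn as a neutral boron with an empty valence position. Throughout this class one molecule becomes another; the geometries, the harmonic frequencies and the energies all come from one level, B3LYP-D3(BJ)/def2-SVP in the gas phase; a reaction energy here is the product side's energy less the reactant side's, taken between the reactant and the product, each at its lowest located minimum. This step has an electronic reaction energy of -29.4 kcal/mol; with zero-point energy it stands at -27.6 kcal/mol: a correction of +1.8 kcal/mol. Zero-point energy is what vibrations hold even at absolute zero; the number of molecules stays the same, so no free motion is traded for vibration: the correction comes from vibrations that have grown stiffer or softer. For the 14,077 computed steps of whatever class in which one molecule becomes another, the largest with 26 non-hydrogen atoms, the median of the corrections is 0.0 kcal/mol and four in five fall between -0.9 kcal/mol and +1.8 kcal/mol; for any such step of a class not counted here the electronic reaction energy stands as the estimate; margin 1.8 kcal/mol. In this one class 90 steps are counted: median correction +1.8 kcal/mol, four fifths of them between +1.1 kcal/mol and +2.8 kcal/mol; this step's own correction lies inside that range. Knowing the class sharpens the estimate: add 1.8 kcal/mol to the electronic reaction energy of a further step to reach the one with zero-point energy, margin 1.0 kcal/mol (how far that range reaches from its median); a margin here is on the correction alone, not on the reaction energy's own accuracy. Here the rule by the count of molecules leaves -29.4 kcal/mol as it stands, and the calculation gives -27.6 kcal/mol: a gap of 1.8 kcal/mol, inside that rule's margin of 1.8 kcal/mol. With the class's median, -29.4 kcal/mol plus 1.8 kcal/mol, the estimate for this step, -27.6 kcal/mol, meets the computed value to the tenth; of the two the class's rule lands nearer.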